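Look with me at the reaction as drawn: `O=c1o[cH:1][cH:3][c:9](-c2ccccc2)[cH:2]1.[CH:6]#[CH:4]>>O=C1O[C@@H:1]2[CH:3]=[C:9](c3ccccc3)[C@H:2]1[CH:6]=[CH:4]2`. As drawn, from left to right, this step is a Diels-Alder reaction of a 2-pyrone with an alkyne.

What sits at the reacting atoms? On the pyrone, C1 and C2 each carry one hydrogen. The ring oxygen stands beside C1, the carbonyl carbon stands beside C2, and C9, next to C2, bears the phenyl group. On the other partner, ethyne, C4 and C6 each carry one hydrogen.

What are the two molecules, then? You have a six-membered ring holding the ester unit and four labelled carbons, and you have a two-carbon alkyne.

Which bonds are new on the product side? You find two: C2-C6 forms, and C1-C4 forms. The two ethyne carbons now span the pyrone ring from C2 to C1.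

And which bonds are gone? Write the pyrone with alternating bonds and you see double bonds at C3-C1 and C2-C9. C3-C1 drops to a single bond, and C2-C9 drops to a single bond. C9-C3 rises to a double bond. C6-C4, a triple bond in ethyne, is a double bond in the product.

What stands on the right, then? You have one molecule, a bicyclic lactone with C1 and C2 as its bridgeheads. Three two-atom bridges join them: the ring oxygen with the carbonyl carbon, C3 with C9, and C4 with C6. C1 and C2 are both drawn as stereocentres.

The class is one in which two molecules become one; the two reaction energies told here are taken between the separate, relaxed molecules of the two sides, as the product side's energy less the reactant side's; the level is B3LYP-D3(BJ)/def2-SVP in the gas phase, for geometries and harmonic frequencies too; 298.15 K, every species an ideal gas at 1 atm. This step's reaction energy: -39.1 kcal/mol in electronic energy, -23.0 kcal/mol in free energy; the correction is +16.1 kcal/mol. Two molecules end as one, so free motion has turned into vibration: the entropy term alone comes to +12.8 kcal/mol; the remaining +3.3 kcal/mol of the correction comes from zero-point energy and thermal enthalpy. Leaving the class aside and counting all 22,021 computed steps in which two molecules become one, none larger than 28 non-hydrogen atoms, +18.1 kcal/mol is the median correction, and from +16.1 kcal/mol to +19.7 kcal/mol lie four in five; without a class to go by, the estimate is the electronic reaction energy plus 18.1 kcal/mol, give or take 2.0 kcal/mol. That margin comes from the classes counted, most of them cycloadditions, and does not hold for every class: many steps that join two molecules add only about 15 kcal/mol. For the 389 steps counted in this class alone the correction has a median of +18.1 kcal/mol and spans +16.6 kcal/mol to +18.9 kcal/mol in four cases of five; this step's own correction lies under that range. With the class known, add 18.1 kcal/mol to a further step's electronic reaction energy to get the one in free energy, with a margin of 1.5 kcal/mol, as far as that range reaches from the median; what the margin covers is the correction's spread, not the error of a reaction energy. This step by the coarser rule: -21.0 kcal/mol, against -23.0 kcal/mol from the calculation, a gap of 2.0 kcal/mol, inside that rule's margin of 2.0 kcal/mol. With the class's median instead, -39.1 kcal/mol plus 18.1 kcal/mol makes -21.0 kcal/mol, 2.0 kcal/mol away from the computed -23.0 kcal/mol, outside the class's margin of 1.5 kcal/mol; of the two rules neither lands nearer.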